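`C[C:1]#[CH:9].COc1cccc([S:7][OH:5])c1>>COc1cccc([S@@:7](/[CH:9]=[CH:1]/C)=[O:5])c1`

`C[C:1]#[CH:9].C1CCC([S:7][OH:5])C1>>C/[CH:1]=[CH:9]/[S@:7](C1CCCC1)=[O:5]`

Taken from left to right as drawn, the one reaction is a syn addition of a sulfenic acid to an alkyne over five centres, giving the vinyl sulfoxide and so is the other.

The single change between the two reactions is the group on S7: the 3-methoxyphenyl member carries a 3-methoxyphenyl group there, the cyclopentyl member a cyclopentyl group. On the left-hand side of each reaction stand two separate molecules. One is the alkyne, identical in both members, with C1 and C9 joined by a triple bond, a methyl group on C1 and a hydrogen on C9. The other is the sulfenic acid, in which S7 carries O5 and the varied group, and O5 carries H5. On the right-hand side stands one molecule, the vinyl sulfoxide. In both members it has two bonds that the left-hand side lacks, C1-H5 and C9-S7, and O5-H5 is gone. C1-C9 is drawn there as a double bond, with the methyl group on C1 and S7 on C9 trans across it, and the sulfur-oxygen bond is drawn double. On both sides the varied group is bonded directly to S7 through a ring carbon, and S7 is an atom whose bonds change. In the 3-methoxyphenyl member the methoxy group stands on the ring, meta to that carbon.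

One definition serves both members: right-hand side less left-hand side, taken between the separate, relaxed molecules of the two sides; the reaction energies compared are electronic ones, for the gas phase; reaction energies are ranked with their signs, the more negative being the lower, and not ranked at 1.0 kcal/mol or less apart; the structures of reactants and products were optimised once, at B3LYP-D3(BJ)/def2-SVP, and both levels use them. Taken at B3LYP-D3(BJ)/def2-SVP, the reaction energy is -23.9 kcal/mol in the 3-methoxyphenyl member's case and -27.7 kcal/mol in the cyclopentyl member's; the difference comes to 3.8 kcal/mol, and the lower value belongs to the cyclopentyl member. At ωB97M-V/def2-TZVP the reaction energy of the 3-methoxyphenyl member is -28.7 kcal/mol and that of the cyclopentyl member -30.7 kcal/mol; the two differ by 2.0 kcal/mol, with the cyclopentyl member the lower. The cyclopentyl member's reaction energy less the 3-methoxyphenyl member's equals the energy of an exchange on paper, in which the cyclopentyl member's reaction runs forwards and the 3-methoxyphenyl member's backwards. The step from B3LYP-D3(BJ)/def2-SVP to ωB97M-V/def2-TZVP changes the reaction energy of the 3-methoxyphenyl member by -4.8 kcal/mol and that of the cyclopentyl member by -3.0 kcal/mol; the difference reads -3.8 kcal/mol at B3LYP-D3(BJ)/def2-SVP and -2.0 kcal/mol at ωB97M-V/def2-TZVP and so changes by 1.8 kcal/mol. The count for this class covers 217 pairs built from 172 reactions: a reaction energy shifts by 4.4 kcal/mol in the median, a difference by 0.5 kcal/mol (sizes only); eight in ten differences change by 1.2 kcal/mol at most; a lower member can be named at B3LYP-D3(BJ)/def2-SVP in 144 pairs: at ωB97M-V/def2-TZVP the same member is lower in 124, the other in none, and the call is too close in 20; this pair is part of that count. If the pair is a new one of this class, no correction is applied: the difference at B3LYP-D3(BJ)/def2-SVP is taken over at ωB97M-V/def2-TZVP, and eight times out of ten that misses by 1.2 kcal/mol or less; the ranking is kept in 124 of 144 ranked pairs; the 0.5 kcal/mol of a difference compares with 4.4 kcal/mol for a reaction energy on its own: at least double; the 1.2 kcal/mol reflects how the differences scatter, not how accurate either level is. This pair's own difference changes by 1.8 kcal/mol between the two settings, outside the rule's 1.2 kcal/mol; at B3LYP-D3(BJ)/def2-SVP as at ωB97M-V/def2-TZVP, the lower reaction energy belongs to the cyclopentyl member.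

How often such an estimate holds was counted on some computed cases of the class; for further cases it may hold less often.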